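Which carbon of the triple bond ends up bonded to oxygen? Look at the two partners first, and keep the labels in view. One is `O=[N+]([O-])c1cccc(/[CH:5]=[S+:4]/[O-:2])c1`, an aromatic ring carrying C5, with C5 double-bonded to a positive S4 and S4 holding a negative O2. The other is `FC(F)(F)[C:6]#[CH:7]`, where C6 bears the trifluoromethyl group and C7 bears a hydrogen.

What can these two do with each other? The three-atom unit has two ends, C5 and O2, and the triple bond has two carbons. Join end to carbon twice and a ring closes, so there are exactly two ways to pair them. On the substituted carbon at carbon path, C5-C6 forms and O2-C7 forms: `O=[N+]([O-])c1cccc(/[CH:5]=[S+:4]/[O-:2])c1.FC(F)(F)[C:6]#[CH:7]>>O=[N+]([O-])c1cccc([C@@H:5]2[S:4][O:2][CH:7]=[C:6]2C(F)(F)F)c1`. On the substituted carbon at oxygen path, the pairing is swapped, C5-C7 forms and O2-C6 forms, and you arrive at `O=[N+]([O-])c1cccc([C@@H:5]2[CH:7]=[C:6](C(F)(F)F)[O:2][S:4]2)c1`. Count the ring in either product: C5, S4, O2 and the two former alkyne carbons make five atoms. In one product the trifluoromethyl group stands on the ring carbon next to C5; in the other it stands on the ring carbon next to O2. On both paths C5-S4 drops to a single bond and C6-C7 drops to a double bond.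

So you have three questions. How far have the new bonds come at each transition state? How high is each barrier? And what sets the two transition states apart?

Take the bonds, and a word on the measure: the charges are IAO charges and the bond orders are of Wiberg's kind, in the IAO basis, at B3LYP-D3(BJ)/def2-SVP. Start with the substituted carbon at carbon path, where C5-C6 stands at 27% of its change in bond order at the transition state of the substituted carbon at carbon path, and O2-C7 stands at 29% of its change in bond order. Now ask the same of the other path: C5-C7 stands at 31% of its change in bond order at the transition state of the substituted carbon at oxygen path, and O2-C6 stands at 27% of its change in bond order.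

What about the barriers? For all that comes next, barriers are counted from the separated molecules; unless something else is named they are given in electronic energy, in the gas phase, at ωB97M-V/def2-TZVP//B3LYP-D3(BJ)/def2-SVP. Set the two paths side by side, and going from the substituted carbon at oxygen path to the substituted carbon at carbon path lowers the barrier in electronic energy above the separated molecules at ωB97M-V/def2-TZVP//B3LYP-D3(BJ)/def2-SVP in the gas phase by 2.9 kcal/mol, from 17.5 kcal/mol to 14.6 kcal/mol. There is your verdict: the substituted carbon at carbon path is favoured over the substituted carbon at oxygen path, of the paths computed.

Where do the two transition states differ? Begin with their place on the path, where the transition state is early in both paths. As for the balance of the two new bonds, at the transition state of the substituted carbon at carbon path, O2-C7 and C5-C6 are about equally far along.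

And the charges? At the ends of the three-atom unit, the two paths are about the same in the charge on C5 and the charge on O2, all at the transition state. Turn, then, to the two carbons of the triple bond. C6 is the partner of C5 on one path, and there you find -0.16 e on C6 at the transition state of the substituted carbon at carbon path, with -0.06 e on C7. C7 is the partner of C5 on the other path, and there you find -0.20 e on C7 at the transition state of the substituted carbon at oxygen path, with -0.01 e on C6.

What of the two rings themselves, once they have closed? The reaction energy in electronic energy between the separate, relaxed molecules of the two sides at ωB97M-V/def2-TZVP//B3LYP-D3(BJ)/def2-SVP in the gas phase on the substituted carbon at oxygen path, -56.9 kcal/mol, is higher than that on the substituted carbon at carbon path, -60.2 kcal/mol.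

Finally, how far does the gap hang on the method? The barrier in electronic energy above the separated molecules at B3LYP-D3(BJ)/def2-SVP in the gas phase on the substituted carbon at carbon path, 4.5 kcal/mol, is lower than that on the substituted carbon at oxygen path, 8.7 kcal/mol.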